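Notes to self on this cycloaddition, starting from the drawings. The diene is `C1CC1[C:4]([CH:1]=[CH2:8])=[CH2:3]`. C4 carries the cyclopropyl ring and sits between the methylene end C3 and the vinyl carbon C1. C1 bears one hydrogen and is joined to the other methylene end, C8. The partner is `O=C[C:7](Cl)=[CH2:9]`. Its C7 carries both the chlorine and the aldehyde group, while C9 is a plain methylene end. The product is `O=C[C@@:7]1(Cl)[CH2:8][CH:1]=[C:4](C2CC2)[CH2:3][CH2:9]1`, a cyclohexene with chlorine and aldehyde on the same ring carbon, which is now a stereocentre.

Reading the bonds off the drawings: C8-C7 forms and C3-C9 forms. C8-C1 drops to a single bond, C4-C3 drops to a single bond, and C7-C9 drops to a single bond. C1-C4 rises to a double bond. The substituted carbon C7 ends up joined to C8, the diene terminus remote from the cyclopropyl-bearing C4, and the bare C9 ends up joined to C3.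

At the saddle point the reacting atoms form a ring of six atoms, the diene is s-cis, and the approach is endo. The saddle point and the minima on both sides were optimised at B3LYP-D3(BJ)/def2-SVP in the gas phase, and every other level below is a single point on those structures.

Convention for these notes: unless something else is named, an energy here is an electronic energy at B3LYP-D3(BJ)/def2-SVP in the gas phase, and a barrier is counted from the separated molecules.

How high is the barrier at the geometry's own level, and what does the ring closure give back? The calculation finds a barrier in electronic energy above the separated molecules at B3LYP-D3(BJ)/def2-SVP in the gas phase that comes to 3.3 kcal/mol. For the whole step it comes with a reaction energy of -49.1 kcal/mol in electronic energy between the separate, relaxed molecules of the two sides at B3LYP-D3(BJ)/def2-SVP in the gas phase.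

What do the same structures give with the next functional name in line? The single points return a barrier in electronic energy above the separated molecules at PBE0-D3(BJ)/def2-SVP//B3LYP-D3(BJ)/def2-SVP in the gas phase that comes to 1.9 kcal/mol. As for the shift, set against B3LYP-D3(BJ)/def2-SVP, PBE0-D3(BJ)/def2-SVP//B3LYP-D3(BJ)/def2-SVP lowers the barrier, counted from the separated molecules, by 1.4 kcal/mol, both in electronic energy in the gas phase. Alongside it stands a reaction energy of -59.2 kcal/mol in electronic energy between the separate, relaxed molecules of the two sides at PBE0-D3(BJ)/def2-SVP//B3LYP-D3(BJ)/def2-SVP in the gas phase.

And the third level? Computed here is a barrier in electronic energy above the separated molecules at ωB97X-D/def2-SVP//B3LYP-D3(BJ)/def2-SVP in the gas phase that comes to 8.5 kcal/mol. The step itself has a reaction energy of -55.8 kcal/mol in electronic energy between the separate, relaxed molecules of the two sides at ωB97X-D/def2-SVP//B3LYP-D3(BJ)/def2-SVP in the gas phase. For the shift, set against B3LYP-D3(BJ)/def2-SVP, ωB97X-D/def2-SVP//B3LYP-D3(BJ)/def2-SVP raises the barrier, counted from the separated molecules, by 5.2 kcal/mol, both in electronic energy in the gas phase. Outside that comparison, ωB97M-V/def2-TZVP, which benchmarks usually find more accurate, gives this step a barrier of 12.4 kcal/mol and a reaction energy of -49.7 kcal/mol on the same geometries.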